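I start with what the drawings give me. The partner that adds is `C[C:7]#[N+:5][O-:8]` in both reactions. Its C7 carries the methyl group and is joined to N5, and O8 sits on N5. The chloro member brings the quinone `O=C1C=CC(=O)[C:2](Cl)=[CH:1]1`, with a chlorine on C2. The acetyl member brings the quinone `CC(=O)[C:2]1=[CH:1]C(=O)C=CC1=O`, with an acetyl group on C2. C1 carries a hydrogen in both. Each of these two carbons has a ring carbonyl as a neighbour. The chloro reaction, with its labels, is `C[C:7]#[N+:5][O-:8].O=C1C=CC(=O)[CH:1]=[C:2]1Cl>>C[C:7]1=[N:5][O:8][C@H:1]2C(=O)C=CC(=O)[C@@:2]12Cl`. Two bonds form: C7-C2 and O8-C1. C2-C1 drops to a single bond, C7-N5 drops to a double bond, and a ring of five atoms closes on the quinone. So the group that varies sits directly on an atom that gains a bond. Nothing else differs between the two reactions.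

What should that change do? The forecaster reasoned that the dipole would push electron density into the empty orbital of the quinone. It expected the acetyl carbonyl to extend the conjugated acceptor system. That should leave the double bond even poorer in electrons and, the forecaster mistakenly thought, enlarge the orbital coefficient on C2; an acceptor on C2 in fact enlarges the empty orbital's coefficient on the far carbon, C1. The forecaster argued that the lone pairs of chlorine would push back into the double bond. Chlorine should activate that bond much less than an acyl group would. It expected some cost for the acetyl group, with conjugation lost once C2 became tetrahedral. It judged that the electronic activation would outweigh this cost. It expected the acetyl member to have the lower barrier, and it guessed a figure for the gap.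

The level is ωB97M-V/def2-TZVP//B3LYP-D3(BJ)/def2-SVP in the gas phase and the energies are given in electronic energy, unless something else is named; a barrier is counted from the separated molecules. The blind forecast that the acetyl member would have the lower barrier holds: the barrier in electronic energy above the separated molecules at ωB97M-V/def2-TZVP//B3LYP-D3(BJ)/def2-SVP in the gas phase for the acetyl member, 5.6 kcal/mol, is lower than that for the chloro member, 10.4 kcal/mol. In the calculation, the barrier in electronic energy above the separated molecules at ωB97M-V/def2-TZVP//B3LYP-D3(BJ)/def2-SVP in the gas phase of the acetyl member lies 4.8 kcal/mol below that of the chloro member. On the size of that gap, the blind forecast of 2.0 kcal/mol for the gap by which the acetyl member would lie below the other, both barriers taken in electronic energy above the separated molecules at ωB97M-V/def2-TZVP//B3LYP-D3(BJ)/def2-SVP in the gas phase, came out 2.8 kcal/mol too small. I also want the pair at the level that supplied the geometries. There, the barrier in electronic energy above the separated molecules at B3LYP-D3(BJ)/def2-SVP in the gas phase for the chloro member, 5.8 kcal/mol, is higher than that for the acetyl member, 2.0 kcal/mol.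

Now I go to the transition states, one member beside the other. The charges are IAO charges and the bond orders are of Wiberg's kind, in the IAO basis, at B3LYP-D3(BJ)/def2-SVP. The transition state is early in both members. I take the progress of the forming bonds and the two atoms of the dipole as one group. The two members are about the same in the mean share of their change in bond order that the two forming bonds have made, the charge on C7, the charge on O8 and the synchronicity, all at the transition state. Inside the acetyl member I ask how the two new bonds stand against each other. O8-C1 and C7-C2 are about equally far along at the transition state of the acetyl member.

The group stands on C2. The next atom to ask about is C2 itself. The calculation finds that the charge on C2 at the transition state of the acetyl member, -0.13 e, is more negative than that at the transition state of the chloro member, -0.08 e.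

Where does the step end? The reaction energy in electronic energy between the separate, relaxed molecules of the two sides at ωB97M-V/def2-TZVP//B3LYP-D3(BJ)/def2-SVP in the gas phase for the chloro member, -38.5 kcal/mol, is higher than that for the acetyl member, -40.2 kcal/mol.

Back to the neighbour, C1, the atom that takes O8. The charge on C1 at the transition state of the acetyl member, -0.09 e, is more positive than that at the transition state of the chloro member, -0.13 e. Does the charge on C1 at the transition state go along with the barrier in this pair?

In this pair the lower barrier in electronic energy above the separated molecules at ωB97M-V/def2-TZVP//B3LYP-D3(BJ)/def2-SVP in the gas phase goes with the less negative charge on C1 at the transition state.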